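Student: Which bonds have to be made and broken in `FC(F)(F)C(F)(F)[C:9](CCC/[CH:3]=[CH:5]/[CH:1]=[CH2:4])=[CH2:7]>>FC(F)(F)C(F)(F)[C@@:9]12CCC[C@@H:3]1[CH:5]=[CH:1][CH2:4][CH2:7]2`, and what does the calculation give for its barrier?

Tutor: Two bonds have to be made, C4-C7 and C3-C9, and four bonds of the carbon skeleton change their order. The step drawn here, read from left to right, is an intramolecular Diels-Alder reaction.

Let us take the molecule piece by piece. The reactant is a single open chain, and both reacting partners sit in it. At one end stands the diene, four carbons in a row: C4 is a terminal methylene carbon, double-bonded to C1; C1 is joined by a single bond to C5; C5 is double-bonded to C3. C1, C5 and C3 each bear one hydrogen, and the C5-C3 double bond is drawn trans. At the other end stands the alkene, with C9 double-bonded to C7, and C7 is again a terminal methylene carbon. C9 bears a pentafluoroethyl group and the tether, a chain of three methylene groups that runs from C9 to C3.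

Now the changes. The two terminal carbons are joined by the new bond C4-C7. The two carbons that carry the tether are joined by the new bond C3-C9. Within the diene, C4-C1 drops to a single bond, C5-C3 drops to a single bond, and C1-C5 rises to a double bond. In the alkene, C7-C9 drops to a single bond.

The product is bicyclic: a new six-membered ring, with its one double bond at C1-C5, shares the C3-C9 bond with a new five-membered ring closed by the tether. C9 is now a quaternary carbon bearing the pentafluoroethyl group, C7, C3 and the tether; C3 bears one hydrogen, C5, C9 and the tether.

Electronic energies in the gas phase, barriers from the reactant at its lowest located minimum; both levels on geometries from B3LYP-D3(BJ)/def2-SVP. This step's barrier is 21.5 kcal/mol at B3LYP-D3(BJ)/def2-SVP and 27.0 kcal/mol at ωB97M-V/def2-TZVP: it moves by +5.5 kcal/mol. For that change the class's median is +5.0 kcal/mol over 329 steps computed alike; eight of ten lie between +4.1 kcal/mol and +6.1 kcal/mol; this step lies inside that span. In eight of ten or more of these steps the class's median, added to the barrier at B3LYP-D3(BJ)/def2-SVP, gave the barrier at ωB97M-V/def2-TZVP to within 1.1 kcal/mol: on a next step of the class computed alike allow for that much. This step's own sum, 26.5 kcal/mol, misses its barrier at ωB97M-V/def2-TZVP by 0.5 kcal/mol: within the allowance.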